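In `COC(=O)[C:6]1=[C:11](OC(C)=O)[C@H:8]2[CH:4]=[CH:9][C@@H:2]1[CH2:3][CH2:7]2>>COC(=O)[c:6]1[c:11](OC(C)=O)[cH:8][cH:4][cH:9][cH:2]1.[CH2:3]=[CH2:7]` the bonds that have to be broken are C8-C7 and C2-C3, and no bond forms between atoms that are unbonded on the left. The step drawn here, read from left to right, is a retro-Diels-Alder loss of an alkene from a bicyclooctadiene to an arene. On the left stands one molecule, `COC(=O)[C:6]1=[C:11](OC(C)=O)[C@H:8]2[CH:4]=[CH:9][C@@H:2]1[CH2:3][CH2:7]2`: a six-membered ring of C2, C6, C11, C8, C4 and C9 with the double bonds C11-C6 and C9-C4, spanned between the bridgehead carbons C2 and C8 by a two-carbon bridge, C3-C7. That bridge is saturated, a pair of methylene groups, and each of its ends is held to a bridgehead by one of the two bonds that are lost. On the right stand two molecules. One is ethene, `[CH2:3]=[CH2:7]`, made of C3 and C7 alone: C3-C7 rises to a double bond. The other is `COC(=O)[c:6]1[cH:2][cH:9][cH:4][cH:8][c:11]1OC(C)=O`, in which the six ring carbons make up a benzene ring. C8-C11, C8-C4, C6-C2 and C2-C9, drawn single on the left, gain double-bond character, while C11-C6 and C9-C4, drawn double on the left, are ring bonds of the arene on the right. The acetoxy group sits on C11 and the methyl ester group on C6, adjacent carbons of the ring. Each bridgehead, C2 and C8, bears one hydrogen as its sole substituent, and C4 and C9 bear one hydrogen each. The level is B3LYP-D3(BJ)/def2-SVP in the gas phase, for geometries and harmonic frequencies too; for both reaction energies the reactant side's energy is taken off the product side's: a difference between the separate, relaxed molecules of the two sides; the class is one in which one molecule becomes two. This step has an electronic reaction energy of 1.9 kcal/mol; with zero-point energy it stands at -2.8 kcal/mol: a correction of -4.7 kcal/mol. Every vibration keeps some energy even at absolute zero, its zero-point energy; two molecules made from one have fewer vibrations together than the one had. Leaving the class aside and counting all 8,144 computed steps in which one molecule becomes two, none larger than 24 non-hydrogen atoms, around a median of -3.8 kcal/mol, four in five of the corrections lie from -5.0 kcal/mol to -2.4 kcal/mol; where no class is known, take 3.8 kcal/mol off the electronic reaction energy and keep a margin of 1.4 kcal/mol. Within the class, over 149 counted steps, the correction has its median at -4.4 kcal/mol; -4.9 kcal/mol to -3.6 kcal/mol holds four of five; this step lies inside that range. With the class known, take 4.4 kcal/mol off a further step's electronic reaction energy to get the one with zero-point energy, with a margin of 0.8 kcal/mol (how far that range reaches from its median); it is the correction's spread that the margin measures: how accurate the reaction energy is at this level is another matter. The coarser rule, worked on this step, gives -1.9 kcal/mol where the calculation has -2.8 kcal/mol: 0.9 kcal/mol apart, inside the coarser rule's margin of 1.4 kcal/mol. With the class's median instead, 1.9 kcal/mol less 4.4 kcal/mol makes -2.5 kcal/mol, 0.3 kcal/mol away from the computed -2.8 kcal/mol, inside the class's margin of 0.8 kcal/mol; the nearer estimate is the class's.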